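Take nothing on trust, and begin at the reactant end of the path, where two separate molecules stand and no new bond exists between them. The change as drawn is `C1C[N+:2]([O-:6])=[CH:3]C1.CO[C:8](C)=[CH2:5]>>CO[C@@:8]1(C)[O:6][N:2]2CCC[C@H:3]2[CH2:5]1`. One partner, `C1C[N+:2]([O-:6])=[CH:3]C1`, is a ring of five atoms: four carbons and N2. N2 carries a formal positive charge, holds O6 with its formal negative charge, and is double-bonded to C3. The other partner, `CO[C:8](C)=[CH2:5]`, has a double bond between the methylene end C5 and C8, and C8 also carries a methoxy group and a methyl group.

As drawn, from left to right, this step is a 1,3-dipolar cycloaddition of a nitrone to an alkene.

Which atom meets which? The drawing settles that much: C5 meets C3, and C8 meets O6. C3-C5 forms, O6-C8 forms, and these two new bonds close a second ring of five atoms, made of N2, C3, C5, C8 and O6. N2-C3 drops to a single bond, and C5-C8 drops to a single bond. In the product, `CO[C@:8]1(C)[CH2:5][C@@H:3]2CCC[N:2]2[O:6]1`, the two rings share N2 and C3, and neither N2 nor O6 carries a formal charge. C8 now holds O6, C5, the methoxy group and the methyl group. The transition state of this path is exo, with the methyl group as the reference.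

The drawing gives connections and nothing else, so every height and every place on the path has to come from the calculation. For all that comes, the setting, unless another is named: electronic energy, B3LYP-D3(BJ)/def2-SVP, the gas phase, with a barrier measured from the complex of the two partners. Also, by bond order is meant the Wiberg bond order in the IAO basis.

Where do C3 and C5, and O6 and C8, stand at the start of the stretch? 1% of the way along the stretch of the path in which the bonds change, the electronic energy at B3LYP-D3(BJ)/def2-SVP in the gas phase lies 6.4 kcal/mol above the complex of the two partners; C3-C5 measures 2.68 Å (bond order 0.06), O6-C8 measures 2.65 Å (0.04).

Where does the transition state lie? The transition state lies at 44% of the stretch of the path in which the bonds change.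

And how is that place to be graded, with C3-C5 and O6-C8 both in view? Early or late is judged here by the bond orders: on average the two forming bonds have come 37% of their way at the transition state (early under 40%, late over 60%), which makes it early; the place on the way, in per cent of the stretch, is a second measure.

How high is the top of the path? The calculation gives a barrier of 16.1 kcal/mol at B3LYP-D3(BJ)/def2-SVP in the gas phase, in electronic energy, above the complex of the two partners. Beside it stands a barrier of 19.0 kcal/mol at ωB97M-V/def2-TZVP//B3LYP-D3(BJ)/def2-SVP in the gas phase, in electronic energy, above the complex of the two partners.

Along the path the bonds change in one stage.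

What has become of C3-C5 and O6-C8 towards the close of the stretch? 98% of the way along the stretch of the path in which the bonds change, the electronic energy at B3LYP-D3(BJ)/def2-SVP in the gas phase lies 17.3 kcal/mol below the complex of the two partners; C3-C5 measures 1.57 Å (bond order 0.96), O6-C8 measures 1.55 Å (0.85).

And then, from the point at 98% of that stretch the energy has 6.1 kcal/mol yet to fall to the minimum at the product end of the path. The step as a whole has a reaction energy of -23.4 kcal/mol at B3LYP-D3(BJ)/def2-SVP in the gas phase, in electronic energy, between the minima at the two ends of the path.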